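`N[C:7](N)=[CH:2]/[CH:5]=[CH:8]/O`

Four carbon atoms carry every change in this step: C7, C2, C5 and C8, and at the saddle point they form a ring of four atoms. The starting molecule is the open chain `N[C:7](N)=[CH:2]/[CH:5]=[CH:8]/O`. C7 bears two amino groups and is drawn with a double bond to C2. C2 is joined to C5 by a single bond, and C5 is drawn with a double bond to C8, the carbon that holds the hydroxyl group.

What has to happen for the chain to become `N[C:7]1(N)[CH:2]=[CH:5][C@H:8]1O`? The two ends of the chain must meet, and C7-C8 forms as the one new bond. Within the chain the double bonds change places. C7-C2 drops to a single bond. C2-C5 rises to a double bond. C8-C5 drops to a single bond. C7 keeps both amino groups and C8 keeps its hydroxyl group, now as neighbours in the product.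

Where do the structures of the path come from? The saddle point and the minima on both sides of it were optimised at B3LYP-D3(BJ)/def2-SVP in the gas phase. Three further levels were then applied to those same structures as single points.

How high is the climb to the saddle point, and how does the number depend on the level that is asked? A convention is needed before any energy is named: unless something else is named, an energy here is an electronic energy at B3LYP-D3(BJ)/def2-SVP in the gas phase, and a barrier is counted from the minimum at the reactant end of the path.

What does the geometry's own level say? For the closing of the chain the calculation gives a barrier of 42.1 kcal/mol in electronic energy above the minimum at the reactant end of the path at B3LYP-D3(BJ)/def2-SVP in the gas phase.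

What do the other three levels give for the same climb? Taken one after another, the calculation gives a barrier of 43.0 kcal/mol in electronic energy above the minimum at the reactant end of the path at B3LYP/def2-SVP//B3LYP-D3(BJ)/def2-SVP in the gas phase. Next comes a barrier of 43.1 kcal/mol in electronic energy above the minimum at the reactant end of the path at M06-2X/def2-TZVP//B3LYP-D3(BJ)/def2-SVP in the gas phase. The third single point gives a barrier of 41.4 kcal/mol in electronic energy above the minimum at the reactant end of the path at ωB97M-V/def2-TZVP//B3LYP-D3(BJ)/def2-SVP in the gas phase.

How does the product end of the path stand against the reactant end? At the geometry's own level the calculation finds a 19.8 kcal/mol reaction energy in electronic energy between the minima at the two ends of the path at B3LYP-D3(BJ)/def2-SVP in the gas phase. The same question put to the next level yields a 20.9 kcal/mol reaction energy in electronic energy between the minima at the two ends of the path at B3LYP/def2-SVP//B3LYP-D3(BJ)/def2-SVP in the gas phase. Then comes a 16.8 kcal/mol reaction energy in electronic energy between the minima at the two ends of the path at M06-2X/def2-TZVP//B3LYP-D3(BJ)/def2-SVP in the gas phase. The remaining level returns a 14.0 kcal/mol reaction energy in electronic energy between the minima at the two ends of the path at ωB97M-V/def2-TZVP//B3LYP-D3(BJ)/def2-SVP in the gas phase.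

How far does the barrier move away from the value of the geometry's own level? In the same order of levels, set against B3LYP-D3(BJ)/def2-SVP, B3LYP/def2-SVP//B3LYP-D3(BJ)/def2-SVP moves the barrier, counted from the minimum at the reactant end of the path, by 0.9 kcal/mol, which counts as about the same, both in electronic energy in the gas phase. For the second of them, set against B3LYP-D3(BJ)/def2-SVP, M06-2X/def2-TZVP//B3LYP-D3(BJ)/def2-SVP moves the barrier, counted from the minimum at the reactant end of the path, by 1.0 kcal/mol, which counts as about the same, both in electronic energy in the gas phase. For the third, set against B3LYP-D3(BJ)/def2-SVP, ωB97M-V/def2-TZVP//B3LYP-D3(BJ)/def2-SVP moves the barrier, counted from the minimum at the reactant end of the path, by 0.7 kcal/mol, which counts as about the same, both in electronic energy in the gas phase.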